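The forecaster's first thought on seeing the two structures was that polarity should decide how their ends join. Here is the reaction as drawn, and you should keep it in front of you: `CC[CH:1]=[N+:2]=[N-:6].C/[CH:5]=[CH:4]\C=O>>CC[C@H:1]1[N:2]=[N:6][C@@H:5](C)[C@H:4]1C=O`. Let us name what you are looking at. As drawn, from left to right, this step is a 1,3-dipolar cycloaddition of a diazo compound to an alkene. Partner A is `CC[CH:1]=[N+:2]=[N-:6]`, which bears C1, N2 and N6, and partner B is `C/[CH:5]=[CH:4]\C=O`, which bears C4 and C5.

Now read the labels with me. C1 carries the ethyl group and is drawn double-bonded to N2, which bears the positive formal charge, and N6 at the far end bears the negative one. C5 carries the methyl group, C4 carries the aldehyde group, and those two carbons share the double bond. In the product C1 is joined to C4 and N6 to C5, so C1, N2, N6, C5 and C4 make a five-membered ring. Two bonds form, C1-C4 and N6-C5, while C1-N2 and C4-C5 each drop to a single bond.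

What should those two new bonds look like at the top of the path? The forecaster reasoned that C1 would be the nucleophilic end of the dipole. It mistook C4 for the electrophilic end of the other molecule, reasoning that the carbonyl should draw electron density away from it, when in fact the carbonyl makes the far carbon, C5, the electrophilic end. The forecaster expected C1-C4 to be the shorter of the two forming bonds at the transition state. N6-C5 should be the longer one, with a weakly nucleophilic terminal nitrogen at one end of it. The forecaster guessed a length for each.

And how high should the barrier be? The forecaster reasoned that a reactive diazo compound and an alkene activated by an aldehyde would make a good pair. It guessed a value for the barrier from that. What about the look of the transition state? The forecaster argued that a strongly exothermic step should reach it early. It expected ring formation to be far from complete at that point. Its call for the position was early.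

So you have the expectations; now turn to the calculation. First the ground rules for the energies: the level is PBE0-D3(BJ)/def2-TZVP//B3LYP-D3(BJ)/def2-SVP in the gas phase, the energies are given in electronic energy with zero-point energy and a barrier is counted from the separated molecules, unless something else is named. Across the whole step you have a reaction energy of -32.9 kcal/mol in electronic energy with zero-point energy between the separate, relaxed molecules of the two sides at PBE0-D3(BJ)/def2-TZVP//B3LYP-D3(BJ)/def2-SVP in the gas phase. How high is the climb on the way there? The calculation gives a barrier of 9.1 kcal/mol in electronic energy with zero-point energy above the separated molecules at PBE0-D3(BJ)/def2-TZVP//B3LYP-D3(BJ)/def2-SVP in the gas phase. The blind forecast of 12.0 kcal/mol for the barrier in electronic energy with zero-point energy above the separated molecules at PBE0-D3(BJ)/def2-TZVP//B3LYP-D3(BJ)/def2-SVP in the gas phase was 2.9 kcal/mol too high.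

What does the top of that climb look like? The path has a single stage, and its saddle point has a single imaginary frequency of 397i cm-1. The reacting atoms form a ring of five there, with the aldehyde's carbonyl group s-trans to the C4-C5 double bond. Of the stretching of the two forming bonds in the imaginary mode, C1-C4 makes up 51%.

Take the distances one bond at a time. The optimised structure has a C1-C4 distance of 2.31 Å at the transition state. The forecast of 2.20 Å for C1-C4 was 0.11 Å too short, which counts as a hit. Now the second new bond, where you find an N6-C5 distance of 2.12 Å. The forecast of 2.50 Å for N6-C5 was 0.38 Å too long. The guess that C1-C4 would be the shorter of the two forming bonds did not hold. For scale, the ring at the end of the path has a C1-C4 distance of 1.56 Å at the product end of the path and an N6-C5 distance of 1.49 Å.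

How far have the bonds come, then? You need one more convention for that: the bond orders are of Wiberg's kind, in the IAO basis and the charges are IAO charges, at B3LYP-D3(BJ)/def2-SVP. The saddle point carries a bond order of 0.30 for C1-C4 at the transition state and a bond order of 0.37 for N6-C5. Among the bonds already present, you can read a bond order of 1.31 for C1-N2, a bond order of 1.45 for C4-C5 and a bond order of 2.22 for N2-N6. Put as progress, C1-C4 has made 31% of its change in bond order, and N6-C5 has made 38% of its change in bond order. The two forming bonds have made 35% of their change in bond order on average. The blind forecast that the transition state would be early holds: the transition state is early.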